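`c1(C(F)(F)F)ccc(cc1)-c1cc(CC(=O)O)ccc1[C@@H:4]([N:3]1[CH2:1][CH2:5][CH:2]([C:6](F)(F)F)[CH2:8][CH2:7]1)C1CCCCC1`

Start with the neighbours: the trifluoromethyl carbon C6 hangs on C2, and the benzylic carbon C4 hangs on N3, carrying a cyclohexyl ring and a biaryl with an acetic acid arm.

`c1(C(F)(F)F)ccc(cc1)-c1cc(CC(=O)O)ccc1[C@@H:4]([N:3]1[CH2:1][CH2:5][CH:2]([C:6](F)(F)F)[CH2:8][CH2:7]1)C1CCCCC1`

The moving part is the ring C7-C8-C2-C5-C1-N3, closed by the bond from N3 back to C7. The motion is a piperidine ring moving out of its chair. The chair is the one in which C6 on C2 is equatorial and C4 on N3 is equatorial. The origin of both energies and geometries is OrbMol v2, a neural network potential.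

The forecaster took the parent carbocycle's path from chair to twist form as the baseline, the ring being saturated with a single nitrogen in it. Swapping in that nitrogen shortened two ring bonds and removed an axial hydrogen, which the forecaster thought would trim the torsional cost a little. The trifluoromethyl group on C2 was judged a minor passenger: it could stay pseudo-equatorial on the way, paying only a trifling toll from partial eclipsing with its neighbours at C5 and C8, and its polar pull on the nitrogen across the ring seemed weak. The group that mattered, in the forecaster's view, was C4 on N3, a very crowded benzylic carbon pressed against the hydrogens on C1 and C7, leaving the nitrogen somewhat flattened and the chair already strained. Flexing the ring let C1 and C7 splay away from C4, and a flatter nitrogen made the torsions around it cheaper, so part of the cost of leaving the chair seemed repaid. Both the barrier and the twist form were therefore placed slightly under the carbocycle values. The acid side chain and the far aryl ring were written off as spectators in the gas phase.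

The two minima are a chair and a twist-boat. The zero is the first minimum, with gas-phase electronic energy. Leaving the chair costs a 10.5 kcal/mol barrier. The path started from one initial conformer. The guess for the barrier, 9.8 kcal/mol, proved 0.7 kcal/mol too low. The second minimum sits 7.7 kcal/mol above the first. The forecast of 4.5 kcal/mol for end minus start was 3.2 kcal/mol too low. Seen from the twist-boat, the ring sits behind a barrier of 2.8 kcal/mol for the way back.

Two readings follow the ring along the path, one for the whole ring and one for the nitrogen. The ring's puckering amplitude is 0.58 Å in the chair, 0.60 Å in the transition structure and 0.73 Å in the twist-boat. The angle sum at N3 reads 339° at the saddle, against about 340° in the chair and about 345° in the twist-boat.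

One line on the method goes in the margin here. The potential mimics ωB97M-V in def2-TZVPD. All of these numbers belong to a single path, from the start over the crest to the twist-boat. This is the first leg of a ring inversion; the way on to the other chair was not computed.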